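What do the drawn structures alone tell? In `O[c:4]1[nH]cn[cH:3]1>>O[C@@H:4]1NC=[N+]=[C-:3]1` a ring carbon C3 carries H3, and its neighbour C4, which sits beside the ring nitrogen that bears a hydrogen, carries a hydroxy group. In `c1n[cH:3][cH:4][nH]1>>C1=[N+]=[C-:3][CH2:4]N1` the same position on C4 holds a hydrogen. H3 moves across: C3-H3 breaks and C4-H3 forms, and the three reacting atoms make a three-membered ring at the transition state. The varied group thus stands directly on the atom that receives H3.

The forecaster reasoned that a hydroxy lone pair would feed into the ring of the reactant, and that this conjugation would be lost once C4 turns tetrahedral. It reasoned that the hydroxy group would also make C4 a poorer acceptor for the arriving hydrogen. The forecaster judged that these costs would outweigh any help from the inductive pull of oxygen, so the hydroxy member should climb the higher barrier.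

What has to be fixed before an energy can be quoted? Here the level is ωB97M-V/def2-TZVP//B3LYP-D3(BJ)/def2-SVP in the gas phase and the energies are given in electronic energy, unless something else is named; a barrier is counted from the minimum at the reactant end of the path. At this level the barrier of the hydroxy member lies 2.3 kcal/mol below that of the hydrogen member. On the ranking, the forecast that the hydrogen member would have the lower barrier does not hold: the barrier for the hydrogen member, 78.4 kcal/mol, is higher than that for the hydroxy member, 76.1 kcal/mol. On its size, the forecast of 2.0 kcal/mol for the gap by which the hydrogen member would lie below the other came out 4.3 kcal/mol too large.

Where does each step end? The calculation gives that the reaction energy between the minima at the two ends of the path at ωB97M-V/def2-TZVP for the hydrogen member, 67.8 kcal/mol, and that for the hydroxy member, 68.1 kcal/mol, are about the same, and the transition state is late in both members.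

The group stands on C4. How long is C4-H3 at each saddle point? At this level C4-H3 at the transition state of the hydrogen member, 1.24 Å, and that bond at the transition state of the hydroxy member, 1.22 Å, are about the same. For the bond on the other carbon, C3-H3 at the transition state of the hydrogen member, 1.42 Å, is shorter than that bond at the transition state of the hydroxy member, 1.51 Å.

How far has each bond changed? For this question the bond orders are of Wiberg's kind, in the IAO basis, at B3LYP-D3(BJ)/def2-SVP. By that count the share of its change in bond order that C4-H3 has made at the transition state of the hydroxy member, 66%, is larger than that at the transition state of the hydrogen member, 60%, and the share of its change in bond order that C3-H3 has made at the transition state of the hydroxy member, 71%, is larger than that at the transition state of the hydrogen member, 65%. Within the hydroxy member the calculation gives that C3-H3 and C4-H3 are about equally far along at the transition state of the hydroxy member.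

What comes with the lower barrier in this pair?

In this pair the lower barrier in electronic energy above the minimum at the reactant end of the path at ωB97M-V/def2-TZVP//B3LYP-D3(BJ)/def2-SVP in the gas phase goes with the longer C3-H3 distance at the transition state.

In this pair the lower barrier goes with the larger share of its change in bond order that C4-H3 has made at the transition state.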